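Note to self on what "the barrier" means for this cycloaddition. Start from the drawing: `C1CC1/[CH:2]=[CH:1]/[CH:6]=[CH2:7].O=C[CH:8]=[CH2:9]>>O=C[C@@H:8]1[CH2:7][CH:6]=[CH:1][C@@H:2](C2CC2)[CH2:9]1`. The diene `[CH2:7]=[CH:6]/[CH:1]=[CH:2]/C1CC1` is a chain of four carbons, C2, C1, C6, C7. C2 carries a cyclopropyl ring, C7 is a plain methylene end. The other molecule, `[CH2:9]=[CH:8]C=O`, has the aldehyde group on C8, and C9 is its methylene end. C7-C8 forms and C2-C9 forms, so a cyclohexene ring closes. C6-C1 rises to a double bond. C7-C6 drops to a single bond, C1-C2 drops to a single bond, and C8-C9 drops to a single bond. At the saddle point the reacting atoms form a ring of six atoms, and the approach studied is the exo one with the enal s-cis.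

What would one say with the structures alone? The forecaster reasoned that the cyclopropyl group acts as a donor toward the diene and that the aldehyde group is a good acceptor. It reasoned that this pairing should pull the barrier toward the low end of the range it thought usual for such additions. The exo approach was expected to push the barrier back up a little. For the reaction energy the forecaster argued that trading two pi bonds for two sigma bonds should release a lot of energy.

Convention before any energy: barriers are counted from the separated molecules; unless something else is named they are given in electronic energy, in the gas phase, at ωB97M-V/def2-TZVP//B3LYP-D3(BJ)/def2-SVP. For this saddle point the calculation gives a 17.4 kcal/mol barrier in electronic energy above the separated molecules at ωB97M-V/def2-TZVP//B3LYP-D3(BJ)/def2-SVP in the gas phase. On the height of the barrier, the blind forecast of 20.0 kcal/mol for the barrier in electronic energy above the separated molecules at ωB97M-V/def2-TZVP//B3LYP-D3(BJ)/def2-SVP in the gas phase lies 2.6 kcal/mol over the calculated value. The two sides of the equation are separated by a reaction energy in electronic energy between the separate, relaxed molecules of the two sides at ωB97M-V/def2-TZVP//B3LYP-D3(BJ)/def2-SVP in the gas phase that comes to -43.4 kcal/mol. The blind forecast of -35.0 kcal/mol for the reaction energy in electronic energy between the separate, relaxed molecules of the two sides at ωB97M-V/def2-TZVP//B3LYP-D3(BJ)/def2-SVP in the gas phase lies 8.4 kcal/mol over the calculated value.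

Now the same saddle point quoted at other levels of theory. Keeping the structures of the saddle point and of the minima on both sides as B3LYP-D3(BJ)/def2-SVP gave them, the barrier in electronic energy above the separated molecules in the gas phase is 10.9 kcal/mol at B3LYP-D3(BJ)/def2-SVP, 20.6 kcal/mol at B3LYP/6-31G(d), 15.1 kcal/mol at B3LYP-D3(BJ)/def2-TZVP, 11.7 kcal/mol at PBE0-D3(BJ)/def2-TZVP and 17.4 kcal/mol at ωB97M-V/def2-TZVP. The shifts are counted against the level of the geometry. For the first one, going from B3LYP-D3(BJ)/def2-SVP to B3LYP/6-31G(d)//B3LYP-D3(BJ)/def2-SVP, in electronic energy in the gas phase, raises the barrier, counted from the separated molecules, by 9.6 kcal/mol. With the functional kept, going from B3LYP-D3(BJ)/def2-SVP to B3LYP-D3(BJ)/def2-TZVP//B3LYP-D3(BJ)/def2-SVP, in electronic energy in the gas phase, raises the barrier, counted from the separated molecules, by 4.1 kcal/mol. With the other hybrid, going from B3LYP-D3(BJ)/def2-SVP to PBE0-D3(BJ)/def2-TZVP//B3LYP-D3(BJ)/def2-SVP, in electronic energy in the gas phase, moves the barrier, counted from the separated molecules, by 0.7 kcal/mol, which counts as about the same.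

Solvent models come at the end of these notes, all on the geometry's own level. For acetonitrile, going from the gas phase to a conductor-like polarizable continuum model of acetonitrile at B3LYP-D3(BJ)/def2-SVP, in electronic energy, raises the barrier, counted from the separated molecules, by 1.6 kcal/mol. In the second acetonitrile model, going from the gas phase to the SMD (solvation model based on density) continuum model of acetonitrile at B3LYP-D3(BJ)/def2-SVP, in electronic energy, raises the barrier, counted from the separated molecules, by 1.7 kcal/mol. For toluene, going from the gas phase to a conductor-like polarizable continuum model of toluene at B3LYP-D3(BJ)/def2-SVP, in electronic energy, moves the barrier, counted from the separated molecules, by 0.9 kcal/mol, which counts as about the same. Finally, going from the gas phase to the SMD (solvation model based on density) continuum model of toluene at B3LYP-D3(BJ)/def2-SVP, in electronic energy, raises the barrier, counted from the separated molecules, by 1.2 kcal/mol.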